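`N[CH:7]([NH:9]O)[CH2:5][OH:2]`

C5-N9 and C7-O2 have to be made, and C5-O2 and C7-N9 have to be broken, in `N[CH:7]([NH:9]O)[CH2:5][OH:2]>>N[CH:7]([OH:2])[CH2:5][NH:9]O`. The steps classed with this one are steps that start from one molecule, taken from two public data sets and computed anew; they share one pattern of bonds with it: a carbon-nitrogen bond forms, a carbon-oxygen bond forms, a carbon-nitrogen bond breaks and a carbon-oxygen bond breaks. For the class it counts which bonds change and which of them share an atom, nothing else in the molecule; no member has more than 10 non-hydrogen atoms. The reactant is an open, uncharged chain of two saturated carbons, with no ring anywhere in it. C7 is a methine carbon, and it bears two nitrogens: an unlabelled amino group and N9. N9 carries one hydrogen and an unlabelled hydroxyl oxygen, and the group it heads on C7 is a hydroxyamino group. C5 is a methylene carbon joined to C7, and it bears the hydroxyl oxygen O2. The reacting atoms are the two carbons C5 and C7, the oxygen O2 and the nitrogen N9. At the saddle point they form a ring of four atoms, in the sequence C5, O2, C7, N9. The product `N[CH:7]([OH:2])[CH2:5][NH:9]O` is again an open, uncharged chain. In it the new bond C7-O2 gives C7 a hydroxyl group beside the amino group, and the new bond C5-N9 gives C5 the hydroxyamino group. Barriers from the minimum at the reactant end of the path, in electronic energy, in the gas phase, on geometries optimised at B3LYP-D3(BJ)/def2-SVP. The barrier of this step: 97.3 kcal/mol at M06-2X/def2-TZVP; 93.6 kcal/mol at ωB97M-V/def2-TZVP; the move, -3.7 kcal/mol. Among the 107 steps of its class computed alike the median move is -2.1 kcal/mol; between -3.6 kcal/mol and -0.8 kcal/mol lie eight of ten: this step lies under the lower end of that span. Take the barrier at M06-2X/def2-TZVP of a next step computed alike and add the median of its class; the barrier at ωB97M-V/def2-TZVP should lie within 1.5 kcal/mol of that: in the class itself that held for eight of ten or more of the steps. Left as it stands, this step's 97.3 kcal/mol at M06-2X/def2-TZVP lies 3.7 kcal/mol from its barrier at ωB97M-V/def2-TZVP; with the median added the sum reads 95.2 kcal/mol and misses by 1.6 kcal/mol: outside the allowance. The 107 steps counted include this step.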